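`Cc1[c:8]([NH:1]C(NCc2ccc(nc2)OC2CCOCC2)=O)[c:2](-[c:7]2[c:5](ccc[c:4]2[CH3:6])[CH3:9])[o:3]n1`

The part that moves is the bond C7-C2, which ties a benzene ring to a five-membered ring holding O3 and a ring nitrogen. No bond forms or breaks here, and start and end are drawn alike.

`Cc1[c:8]([NH:1]C(NCc2ccc(nc2)OC2CCOCC2)=O)[c:2](-[c:7]2[c:5](ccc[c:4]2[CH3:6])[CH3:9])[o:3]n1`

The remainder hangs off C8: from its nitrogen a urea chain runs through a methylene link to a pyridine ring, and that ring carries an oxygen link to a six-membered ring with its own ring oxygen. What happens here is a biaryl-type turn through the plane. Of the four atoms beside the axis, C5 bears a methyl group, C4 bears a methyl group, C8 bears a nitrogen substituent and O3 is bare. In the flat form C5 lines up with O3, and C4 with C8. Both geometries and energies come from OrbMol v2, a neural network potential.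

Before seeing any number, the forecaster took O3 as a small neighbour and the urea nitrogen on C8 as the bulky one. Both methyl groups seemed to push the benzene ring almost perpendicular to the five-membered ring, with conjugation across C7-C2 too weak to resist, and a small tilt seemed likely as H1 leaned toward the benzene face. In the flat form, the forecaster saw both contacts arriving at the same moment: the methyl group on C5 pressed against O3, a moderate cost with some relief from a weak contact between its hydrogens and the oxygen, while the methyl group on C4 ran into the urea nitrogen, which looked like the main cost. Several things appeared to soften the barrier, as the five-membered ring splayed its outer angles, the nitrogen could bend out of plane, the urea could turn away, C7-C2 could stretch and the rings could buckle. Losing any contact between H1 and the benzene face looked like a little added cost. Overall the forecaster judged this a hindered biaryl eased by the small ring and committed to a figure on that basis.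

Now the calculation, geometry first and energies after. The angle between the two ring planes is about 60° at the start, 1° in the transition state and about 65° at the end. For the twist at the start the forecast was 80°, about 20° too wide. At the saddle point the dihedral angle C5-C7-C2-C8 comes to -178°. Where C5 passes O3, H9···O3 closes to 2.35 Å in the transition state. Where C4 passes C8, H6···H1 closes to 2.11 Å in the transition structure. C7-C2 moves from 1.47 Å through 1.49 Å in the transition state to 1.47 Å. The angle C7-C2-C8 passes from 132° at the start to 141° at the transition state and to 132° at the end. Gas-phase electronic energy is meant, counted from the first minimum, unless noted. The turn has a barrier of 13.8 kcal/mol in electronic energy and a free energy barrier of 16.4 kcal/mol at 298 K (low modes after Grimme). The barrier comes from a single initial conformer. The guess of 16.0 kcal/mol for the barrier in electronic energy turned out 2.2 kcal/mol too high. The potential mimics ωB97M-V/def2-TZVPD. End minus start is 0.1 kcal/mol in electronic energy, too little to call one the lower. The free energy of the step at 298 K comes to 0.1 kcal/mol. A turn in the opposite sense is equivalent in the drawing, as one ring is symmetric about the axis, and was not computed.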